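Which bonds change in the step `CC(C)/[CH:5]=[S+:6]/[O-:4].COC(OC)[C:1]#[CH:8]>>COC(OC)[C:1]1=[CH:8][O:4][S:6][C@H:5]1C(C)C`, and how high is its barrier?

The ring of atoms in which the bonds change has five members at the saddle point: C5, S6 and O4 from one reactant, C8 and C1 from the other. Take the reactants one at a time. In `CC(C)/[CH:5]=[S+:6]/[O-:4]`, C5 carries the isopropyl group and one hydrogen and is doubly bonded to S6, and S6 holds O4 by a single bond; as drawn, S6 bears a positive and O4 a negative formal charge. These three atoms make a chain with C5 and O4 as its two ends. In the alkyne `[CH:8]#[C:1]C(OC)OC`, C1 and C8 are joined by a triple bond; C1 carries the dimethoxymethyl group, and C8 is the terminal carbon with its hydrogen.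

Each end of the chain takes one alkyne carbon. C5 joins C1, the carbon with the dimethoxymethyl group, and O4 joins C8, the terminal carbon. Two bonds form in the same step: C5-C1 and O4-C8. C5-S6 drops to a single bond. C1-C8 goes from a triple to a double bond. S6-O4 is drawn as a single bond on both sides. The product `COC(OC)[C:1]1=[CH:8][O:4][S:6][C@H:5]1C(C)C` is a five-membered ring with the sequence C1, C8, O4, S6, C5, and the bond from C5 back to C1 closes it. It is neutral as drawn, with no formal charge left on S6 or O4. The dimethoxymethyl group stays on C1, the isopropyl group stays on C5, and C8 keeps its hydrogen. C5 is a stereocentre in the product, drawn with one configuration.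

Each number in a solvent rests on single points at the gas-phase geometries, in electronic energy at B3LYP-D3(BJ)/def2-SVP, and is set against the gas phase; the barrier is counted from the complex of the two partners; up to 0.5 kcal/mol counts as about the same. The calculation gives a barrier of 17.3 kcal/mol in the gas phase for this step. With the conductor-like model, acetonitrile raises the barrier by 0.3 kcal/mol; toluene raises it by 0.2 kcal/mol: both count as about the same as in the gas phase. With SMD, acetonitrile lowers the barrier by 0.2 kcal/mol; toluene leaves it unchanged to the tenth of a kcal/mol: both count as about the same as in the gas phase. Which of the two continuum models is used, the conductor-like one or SMD, moves the barrier by no more than 0.5 kcal/mol for either solvent. The charges are IAO charges. The labelled atoms are, as drawn, C1 and C8 of the alkyne and C5, S6 and O4 of the other reactant, and the bonds that change at them are C5-C1, O4-C8, C5-S6, C1-C8 and S6-O4. The labelled atoms bear 0.44 e less charge, whatever its sign, at the transition state than at the reactant end of the path. Of every 100 steps computed alike whose labelled atoms bear over 0.10 e less charge, signs aside, at the transition state, acetonitrile in the conductor-like model lowers the barrier in 31, leaves it about the same in 35 and raises it in 34: this step is one of the 35 with about the same barrier; in SMD acetonitrile leaves this step's barrier about the same. Oxidised sulfur needs a larger basis than def2-SVP. This step's gas-phase barrier is better taken from ωB97M-V/def2-TZVP, which on the same geometries gives 25.1 kcal/mol.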